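The question is which bonds change in the step `N/[CH:1]=[CH:6]\C[C:8](=O)[NH2:4]>>N[CH:1]([C@H:6]1C[C:8]1=O)[NH2:4]`, and how far, and which way, the barrier of such a step is corrected. The steps classed with this one are steps that start from one molecule, taken from two public data sets and computed anew; they share one pattern of bonds with it: a carbon-carbon bond forms, a carbon-nitrogen bond forms, a carbon-nitrogen bond breaks and a carbon-carbon double bond becomes a single bond. Of a structure only the changing bonds, and which of them have an atom in common, decide on membership; 10 non-hydrogen atoms is the largest member's size. In the open-chain reactant, C1 carries an amino group and one hydrogen and is doubly bonded to C6. C6 carries one hydrogen and a methylene group, and as drawn that methylene group and the amino group on C1 stand cis across the double bond. The methylene carbon links C6 to C8, the carbonyl carbon of an amide group whose nitrogen is N4. Four bonds change in this step. C8-C6 forms and C8-N4 breaks, which takes the amide nitrogen off C8. N4-C1 forms, and C1-C6 drops to a single bond. These four bonds run round C1, C6, C8 and N4, and at the saddle point these reacting atoms form a ring of four atoms. New in the product is a three-membered ring of C6, C8 and the methylene carbon, a cyclopropanone in which C8 now bears the carbonyl oxygen, C6 and the methylene carbon. C6 is a stereocentre as drawn, and C1, attached to the ring at C6, now bears two amino groups and one hydrogen. One level throughout, B3LYP-D3(BJ)/def2-SVP, gas phase, geometries and harmonic frequencies included; in this class one molecule passes through the saddle point; each barrier is taken from the minimum at the reactant end of the path. At absolute zero the vibrations still hold energy, the zero-point energy; its change up to the saddle point corrects the electronic barrier. The electronic barrier of this step, 75.5 kcal/mol, becomes 73.5 kcal/mol with zero-point energy: the correction amounts to -2.0 kcal/mol. 180 steps counted for the class: a median correction of -2.0 kcal/mol, four in five between -3.8 kcal/mol and -1.2 kcal/mol; this step's correction lies inside that range. With 2.0 kcal/mol taken off, the electronic barrier met the barrier with zero-point energy within 1.8 kcal/mol in at least four of five counted steps; the same serves for a further step of the class. Here: 75.5 kcal/mol less 2.0 kcal/mol leaves 73.5 kcal/mol, against 73.5 kcal/mol computed: 0.0 kcal/mol apart, inside the margin.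

How often such an estimate holds was counted on some computed cases of the class; for further cases it may hold less often.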